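What sits on the reacting atoms of `CC(=O)[N-:6][N+:8](C)=[CH2:7].CCOC[C:1]#[CH:5]>>CCOC[C:1]1=[CH:5][CH2:7][N:8](C)[N:6]1C(C)=O`? N6 bears an acetyl group and a formal negative charge. N8 bears a methyl group and a formal positive charge, and it is double-bonded to C7, a methylene end. On the other partner, C5 carries a hydrogen and C1 carries the ethoxymethyl group. C7-C5 and N6-C1 are the new bonds; C7-N8 drops to a single bond and C5-C1 drops to a double bond. The product contains a five-membered ring.

As drawn, from left to right, this step is a 1,3-dipolar cycloaddition of an azomethine imine to an alkyne.

The saddle point and the minima on both sides were optimised at B3LYP-D3(BJ)/def2-SVP, and every other level here is a single point on those geometries. What has to be known? How high is the barrier at each level? How much energy lies between the two sides? And by how much does each barrier differ from the one at the geometry's own level?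

Energies are given in electronic energy at B3LYP-D3(BJ)/def2-SVP in the gas phase and a barrier is counted from the separated molecules, unless something else is named.

The calculation begins with a 6.5 kcal/mol barrier above the separated molecules, in electronic energy at B3LYP-D3(BJ)/def2-SVP in the gas phase. What does a change of basis set alone give? On the same geometries there is a 9.9 kcal/mol barrier above the separated molecules, in electronic energy at B3LYP-D3(BJ)/def2-TZVP//B3LYP-D3(BJ)/def2-SVP in the gas phase. What does a second functional give on the original basis set? Here stands a 5.6 kcal/mol barrier above the separated molecules, in electronic energy at PBE0-D3(BJ)/def2-SVP//B3LYP-D3(BJ)/def2-SVP in the gas phase. A third functional on that basis set delivers a 9.4 kcal/mol barrier above the separated molecules, in electronic energy at ωB97X-D/def2-SVP//B3LYP-D3(BJ)/def2-SVP in the gas phase. That functional on a second basis set brings a 12.4 kcal/mol barrier above the separated molecules, in electronic energy at ωB97X-D/def2-TZVP//B3LYP-D3(BJ)/def2-SVP in the gas phase. A third basis set adds an 11.2 kcal/mol barrier above the separated molecules, in electronic energy at ωB97X-D/6-311+G(d,p)//B3LYP-D3(BJ)/def2-SVP in the gas phase.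

And the two sides of the step? The same geometries yield a reaction energy of -66.9 kcal/mol between the separate, relaxed molecules of the two sides, in electronic energy at B3LYP-D3(BJ)/def2-SVP in the gas phase. Next comes a reaction energy of -57.5 kcal/mol between the separate, relaxed molecules of the two sides, in electronic energy at B3LYP-D3(BJ)/def2-TZVP//B3LYP-D3(BJ)/def2-SVP in the gas phase. The second functional brings a reaction energy of -76.1 kcal/mol between the separate, relaxed molecules of the two sides, in electronic energy at PBE0-D3(BJ)/def2-SVP//B3LYP-D3(BJ)/def2-SVP in the gas phase. The third gives a reaction energy of -73.7 kcal/mol between the separate, relaxed molecules of the two sides, in electronic energy at ωB97X-D/def2-SVP//B3LYP-D3(BJ)/def2-SVP in the gas phase. On its second basis set there is a reaction energy of -64.9 kcal/mol between the separate, relaxed molecules of the two sides, in electronic energy at ωB97X-D/def2-TZVP//B3LYP-D3(BJ)/def2-SVP in the gas phase. On its third there is a reaction energy of -65.8 kcal/mol between the separate, relaxed molecules of the two sides, in electronic energy at ωB97X-D/6-311+G(d,p)//B3LYP-D3(BJ)/def2-SVP in the gas phase.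

How far, then, does each barrier stand from the one at the geometry's own level? For the change of basis set, set against B3LYP-D3(BJ)/def2-SVP, B3LYP-D3(BJ)/def2-TZVP//B3LYP-D3(BJ)/def2-SVP raises the barrier, counted from the separated molecules, by 3.4 kcal/mol; both barriers are in electronic energy in the gas phase. For the second functional, set against B3LYP-D3(BJ)/def2-SVP, PBE0-D3(BJ)/def2-SVP//B3LYP-D3(BJ)/def2-SVP moves the barrier, counted from the separated molecules, by 0.9 kcal/mol: the two values count as about the same; both barriers are in electronic energy in the gas phase. For the third functional, set against B3LYP-D3(BJ)/def2-SVP, ωB97X-D/def2-SVP//B3LYP-D3(BJ)/def2-SVP raises the barrier, counted from the separated molecules, by 2.9 kcal/mol; both barriers are in electronic energy in the gas phase. On its second basis set, set against B3LYP-D3(BJ)/def2-SVP, ωB97X-D/def2-TZVP//B3LYP-D3(BJ)/def2-SVP raises the barrier, counted from the separated molecules, by 5.9 kcal/mol; both barriers are in electronic energy in the gas phase. On its third, set against B3LYP-D3(BJ)/def2-SVP, ωB97X-D/6-311+G(d,p)//B3LYP-D3(BJ)/def2-SVP raises the barrier, counted from the separated molecules, by 4.7 kcal/mol; both barriers are in electronic energy in the gas phase.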